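`[CH2:2]1[N:1]([C:3]([c:7]2[cH:6]cccc2Cl)=[O:4])[CH2:5]Cn2nc(cc21)-c1ccccn1`

A: The part that moves is the bond C3-N1, which joins a carbonyl carbon to a ring nitrogen in this molecule: `[CH2:2]1[N:1]([C:3]([c:7]2[cH:6]cccc2Cl)=[O:4])[CH2:5]Cn2nc(cc21)-c1ccccn1`.

B: No bond forms or breaks: this is a turn about the carbon-nitrogen bond of a tertiary amide.

A: What hangs on each end of that bond?

B: C3 carries O4 and, through C7, a benzene ring with a chlorine on the ring carbon beside C7. N1 sits in a ring fused to a pyrazole, and the pyrazole bears a pyridine ring. C2 stands between N1 and the pyrazole, while C5 leads through a further methylene to a pyrazole nitrogen.

A: The drawing leaves the path open. Which neighbour of N1 faces O4 at each end, what happens to the bond and to the nitrogen on the way over, and does the chlorinated ring stay put?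

B: Energies and structures come from OrbMol v2, which is a neural network potential.

A: Take the ends first, then. The side of O4 is held by C5 at the outset and by C2 at the finish. The torsion O4-C3-N1-C5 moves from about 0° at the outset to 59° at the top and to about -175° at the finish. The torsion angle O4-C3-N1-C2 is about 165° at the outset, -62° at the top and about 0° at the finish.

B: At the top C5 and C2 straddle the carbonyl plane and lean toward O4. C3-N1 goes from 1.36 Å at the outset to 1.45 Å at the top and to 1.36 Å at the finish. The total of the bond angles around N1 reads about 330° at the top, against 358° at the outset and 360° at the finish. C3-O4 passes from 1.22 Å through 1.20 Å at the top to 1.22 Å.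

A: And the chlorinated ring?

B: C3-C7 turns as well on the way. The twist about C3-C7 (zero when flat) moves from about 65° through about 15° at the top to about 70°.

A: The potential mimics ωB97M-V/def2-TZVPD.

B: What does the crossing cost?

A: Counting starts at the starting minimum, in gas-phase electronic energy, except where stated.

B: The path passes through a saddle point 16.7 kcal/mol above the start in electronic energy, and the calculation gives 16.7 kcal/mol as the free energy of activation at 298 K (low modes after Grimme).

A: The path was traced from a single initial conformer.

B: How do the end points compare?

A: The end minus the start comes to 0.6 kcal/mol in electronic energy, and the two count as level. In free energy at 298 K, end minus start is 0.4 kcal/mol.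

B: Was the other way across the top followed as well?

A: Only one of the two paths over the top was computed.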